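Note to self, reading `Cl[C:8]#[N+:7][O-:6].FC(F)(F)[N:2]=[CH2:3]>>FC(F)(F)[N:2]1[C:8](Cl)=[N:7][O:6][CH2:3]1` as drawn: a chlorine sits on C8 of `[O-:6][N+:7]#[C:8]Cl`, and a trifluoromethyl group sits on N2 of `[CH2:3]=[N:2]C(F)(F)F`, while C3 at the other end of that imine is a methylene end carrying two hydrogens. As drawn, from left to right, this step is a 1,3-dipolar cycloaddition of a nitrile oxide to an imine. The nitrile oxide is the three-atom chain C8, N7, O6, with a triple bond between C8 and N7, a formal plus charge on N7 and a formal minus charge on O6. The imine brings N2 and C3, joined by a double bond. Two bonds form: C8-N2 closes between the nitrile carbon and the imine nitrogen, and O6-C3 closes between the oxide oxygen and the methylene carbon. The C8-N7 triple bond gives way to a double bond, and N2-C3 drops to a single bond. In `FC(F)(F)[N:2]1[CH2:3][O:6][N:7]=[C:8]1Cl` a five-membered ring runs N2, C8, N7, O6, C3, and both formal charges are gone. N2 ends up with three carbon neighbours. All barriers rest on electronic energies from B3LYP-D3(BJ)/def2-SVP; a barrier is counted from the separated molecules; the geometries are those optimised in the gas phase, and a solvent model enters by single-point energies on them. For this step a barrier of 3.6 kcal/mol in the gas phase stands beside one of 6.5 kcal/mol in a conductor-like polarizable continuum model of acetonitrile: a change of +2.9 kcal/mol. With 73 steps of this class counted, a median shift of +2.2 kcal/mol is found, and a span of +0.6 kcal/mol to +3.2 kcal/mol for eight of ten; this step, itself counted, lies within that span. If a further step of this class is in question, add 2.2 kcal/mol to its barrier in the gas phase to estimate the one in the conductor-like model of acetonitrile; that estimate has a margin of 1.6 kcal/mol (so far does the span reach from its median); such a margin leaves the continuum model's own error aside; more than half of the median shift is margin here (1.6 kcal/mol of 2.2 kcal/mol): the direction carries to a further step, the size much less so. On the present step 3.6 kcal/mol plus 2.2 kcal/mol comes out at 5.8 kcal/mol, while the conductor-like model of acetonitrile gives 6.5 kcal/mol, so that 0.7 kcal/mol lies between the two, inside the margin; the barrier in the gas phase, left as it is, lies 2.9 kcal/mol from the value computed in the conductor-like model of acetonitrile.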